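The formyl member: `C[S@:4]([CH2:7][C:2](C=O)=[CH2:8])=[O:6]>>C[S:4][O:6][CH2:8][C:2](C=O)=[CH2:7]`. The trimethylsilyl member: `C[Si](C)(C)[C:2](=[CH2:8])[CH2:7][S@:4](C)=[O:6]>>C[Si](C)(C)[C:2]([CH2:8][O:6][S:4]C)=[CH2:7]`. As drawn, from left to right, either reaction is a [2,3]-sigmatropic rearrangement of an allylic sulfoxide or selenoxide (the Mislow-Evans type).

The one difference between the two reactants is the group on C2: a formyl group in the formyl member, a trimethylsilyl group in the trimethylsilyl member. The rest of the drawing is shared, so the atom labels carry over. Each reactant is an allylic sulfoxide: S4 carries a methyl group and O6 and is bonded to the methylene carbon C7; C7 is bonded to C2, and C2 is doubly bonded to the terminal methylene carbon C8. In both members C8-O6 forms and C7-S4 breaks. C8-C2 drops to a single bond, C2-C7 rises to a double bond, and S4-O6 drops to a single bond. The reacting atoms S4, O6, C8, C2 and C7 form a ring of five atoms in the transition state. The changed group stays bonded to C2 throughout. C2 is one of those five atoms; it stands in neither C8-O6 nor C7-S4, and it is bonded directly to C7 and C8, the carbon ends of those two bonds. The formyl group attaches through its carbonyl carbon, the trimethylsilyl group through silicon. In each product a methyl group sits on S4, S4 is bonded to O6, O6 to C8 and C8 to C2, and C2 holds the changed group and is doubly bonded to the terminal methylene carbon C7.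

For either member a barrier is the height above the reactant at its lowest located minimum; the energies at both levels rest on the geometries optimised at B3LYP-D3(BJ)/def2-SVP; all barriers here are electronic energies in the gas phase; which barrier is the lower is said only for gaps over 1.0 kcal/mol. At B3LYP/def2-SVP one finds a barrier of 13.2 kcal/mol for the formyl member and of 17.2 kcal/mol for the trimethylsilyl member; the gap is 4.0 kcal/mol, and the lower barrier is the formyl member's. The formyl member comes to a barrier of 13.2 kcal/mol at B3LYP-D3(BJ)/def2-SVP, the trimethylsilyl member to one of 16.0 kcal/mol; the gap is 2.8 kcal/mol, and the lower barrier is the formyl member's. The change from B3LYP/def2-SVP to B3LYP-D3(BJ)/def2-SVP moves the formyl member's barrier by 0.0 kcal/mol and the trimethylsilyl member's by -1.2 kcal/mol; with its sign, as the trimethylsilyl member's barrier less the formyl member's, the gap reads +4.0 kcal/mol and then +2.8 kcal/mol: a move of 1.2 kcal/mol. Taking the counted pairs of the class together, 156 pairs of 125 reactions, the median size of a barrier's move is 0.9 kcal/mol, that of a gap's move 0.5 kcal/mol; 1.6 kcal/mol or less is the move of eight gaps in ten; where the gap is called at B3LYP/def2-SVP, in 88 pairs, the order holds at B3LYP-D3(BJ)/def2-SVP in 72, turns in none and is too close to call in 16; this pair is one of those counted. With a further pair of the class in view, take the gap at B3LYP/def2-SVP as the estimate of the gap at B3LYP-D3(BJ)/def2-SVP, usually to within 1.6 kcal/mol; the barriers themselves move somewhat further: 0.9 kcal/mol in the median against 0.5 kcal/mol, less than twice as far; none of these numbers says how accurate either level is. With 1.2 kcal/mol, the move of this pair's gap lies within the allowance of 1.6 kcal/mol; and the order stands: the lower barrier is the formyl member's at B3LYP/def2-SVP and at B3LYP-D3(BJ)/def2-SVP.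

How often such an estimate holds was counted on some computed cases of the class; for further cases it may hold less often.

A basis as small as def2-SVP describes oxidised sulfur poorly. With the geometries unchanged, a better level, ωB97M-V/def2-TZVP, gives barriers of 24.2 kcal/mol for the formyl member and 27.2 kcal/mol for the trimethylsilyl member.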